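How far along its path does the saddle point of this step lie, and does the step go with the others of its class?

Let us start from the drawing, `Fc1cc(F)cc([C:7]([CH:3]=[C:9]=[O:5])=[O:10])c1.[CH:8]#[CH:2]>>Fc1cc(F)cc(-[c:7]2[cH:3][c:9](=[O:5])[cH:2][cH:8][o:10]2)c1`, and read what sits on or next to the reacting atoms. In the left-hand partner, `[O:5]=[C:9]=[CH:3][C:7](=[O:10])c1cc(F)cc(F)c1`, C7 is a ketone carbon: it carries O10 as its carbonyl oxygen, a phenyl ring with two fluorine atoms, and C3. Both fluorines stand meta to the ring carbon joined to C7, so neither stands on a reacting atom. C3 carries one hydrogen and is doubly bonded to C9. C9 carries no hydrogen; it is the ketene carbon, doubly bonded to C3 on one side and to O5 on the other. The other partner, `[CH:8]#[CH:2]`, is the bare alkyne: C8 and C2 are joined by a triple bond, and each carries one hydrogen and no other group.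

The step drawn here, read from left to right, is a [4+2] cycloaddition of an alpha-oxoketene with an alkyne to a 4H-pyran-4-one.

Now follow the atoms from one side of the arrow to the other. The oxoketene brings four atoms into the new ring, O10, C7, C3 and C9, and the alkyne brings the other two, C8 and C2. Two bonds form: O10-C8 closes on one end of the alkyne, and C9-C2 closes on the other. Nothing breaks outright; the remaining changes in the drawing are changes of bond order. O10-C7 drops to a single bond, so the ketone oxygen becomes the ring oxygen. C3-C9 drops to a single bond, and C7-C3 rises to a double bond. C8-C2, a triple bond in the alkyne, is a double bond in the product. The product, `[O:5]=[c:9]1[cH:2][cH:8][o:10][c:7](-c2cc(F)cc(F)c2)[cH:3]1`, has a six-membered ring that runs O10, C7, C3, C9, C2, C8 and back to O10. The fluorinated phenyl ring stays on C7, next to O10. O5 stays on C9 as the ring's carbonyl oxygen, and C9 now has C3 and C2 as its neighbours, each with one hydrogen. C8 keeps its hydrogen and stands next to O10.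

Energies are electronic, at B3LYP-D3(BJ)/def2-SVP in the gas phase, counted from the complex of the two partners; how far a bond has come means the share made of its change in Wiberg bond order between the path's two ends. 19.6 kcal/mol is the barrier, -59.2 kcal/mol the reaction energy. The saddle point in numbers: O10-C8 2.19 Å (bond order 0.19) and C9-C2 2.07 Å (bond order 0.33). On the mean the two forming bonds have come 24% of their way at the saddle point; the 286 steps of its class computed alike show a median of 24%, eight of ten between 15% and 27%: this step lies inside that span. Of these steps the half with a reaction energy of -58.4 kcal/mol or under has its saddle points at a median of 23%, the other half at 25%: in this class the bonds have come less far at the saddle points of the more downhill steps; this step is of the more downhill half. Three classes, computed alike and ordered by their median reaction energies, each with that median and, behind it, the median of how far the bonds have come at its saddle points: this step's class, 286 steps: -58.4 kcal/mol, 24%; a transfer of two hydrogens from an amine borane to a carbonyl group, 166 steps: -16.4 kcal/mol, 38%; a five-centre loss of nitrous acid from a nitroalkane, 37 steps: +18.9 kcal/mol, 61%. Of every 100 steps of this step's class 0 have the bond in O10-C8's place further along at the saddle point, 66 the one in C9-C2's place, and in 34 the two are level or no call can be made; for this step no call can be made. Within 9 points of the median of this step's class: there lie eight of ten or more of its steps, and so much a next step of the class has to allow for; less far the more downhill that next step is.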